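I start with the neighbours of each amide nitrogen. In `CC(C)(C)c1cc[c:2]([C:4](=[O:1])[NH:7][c:3]2c(C#N)cc3c([cH:5]2)CCCCC3)cc1`, molecule A, C4 carries a benzene ring through C2, with a tert-butyl group at the far end of that ring. N7 carries H7 and a second benzene ring through C3. A cyano group sits beside C3 on that ring, and a saturated carbon ring is fused further along. In `[H]/N=C1/NC(=O)[C@H]([CH2:10][C:13]([NH:9][c:11]2sc(C)c[c:8]2C(=O)OCC)=[O:14])S1`, molecule B, C13 carries the methylene C10, which leads into a ring holding sulfur, a lactam and an imine. N9 carries H9 and a thiophene through C11. An ethyl ester sits on C8, beside C11, and a methyl group sits on the thiophene as well.

The drawings share a lot. Each nitrogen holds one hydrogen, one carbonyl carbon and one aromatic ring, and each ring has an unsaturated group beside the point of attachment. The step, each time, is a turn about the carbon-nitrogen bond in an N-aryl amide. The differences are plain too. C4 bears an aromatic ring where C13 bears a methylene, and benzene with a cyano group faces thiophene with an ester. Structures and energies were obtained with OrbMol v2, which is a neural network potential. I take molecule A first and follow the atoms.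

The side of O1 of molecule A is held by C3 at the outset and by H7 at the finish. The torsion angle O1-C4-N7-H7 of molecule A is about 175° at the outset, 72° at the top and about 10° at the finish. The dihedral angle O1-C4-N7-C3 of molecule A goes from about -5° at the outset to -65° at the top and to about -165° at the finish. At the top both groups on N7 of molecule A lean toward O1, one on each face of the carbonyl plane. Now I read the bonds. At the outset C4-N7 of molecule A is 1.38 Å, at the top 1.45 Å, at the finish 1.38 Å. C4-O1 of molecule A moves from 1.21 Å through 1.20 Å at the top to 1.21 Å. The sum of the three bond angles at N7 of molecule A goes from 360° at the outset to about 345° at the top and to 360° at the finish. Then I look at the ring groups. A turn about C2-C4 of molecule A comes with the motion, and the group joined through N7-C3 of molecule A turns as well. At the top the tilt about N7-C3, counted from flat, of molecule A comes to about 30°; it is about 0° at the outset and about 40° at the finish.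

Now I turn to the energies. Counting starts at the first minimum, in gas-phase electronic energy. I find a barrier of 13.5 kcal/mol for molecule A. A single starting conformer stands behind each barrier. Counted from the start, the final form of molecule A is 3.1 kcal/mol higher. That leaves a return barrier of molecule A of 10.4 kcal/mol. The potential was built to copy ωB97M-V/def2-TZVPD. Molecule B gets the same reading, in the same order.

At the outset C11 of molecule B stands on the side of O14, and at the finish H9 does. The torsion O14-C13-N9-H9 of molecule B reads 70° at the top, against about 180° at the outset and about 15° at the finish. The torsion O14-C13-N9-C11 of molecule B moves from about 0° through -68° at the top to about -170°. At the top both groups on N9 of molecule B lean toward O14, one on each face of the carbonyl plane. C13-N9 of molecule B moves from 1.36 Å through 1.44 Å at the top to 1.38 Å. C13-C10 of molecule B moves from 1.51 Å through 1.50 Å at the top to 1.51 Å. The angle sum at N9 of molecule B is 360° at the outset, about 345° at the top and 360° at the finish. At the outset the departure from flat about C11-N9 of molecule B is about 0°, at the top about 25°, at the finish about 25°. On the energy scale I reach a saddle point 18.7 kcal/mol above the start for molecule B. The step of molecule B ends 8.8 kcal/mol above its start. I also note a barrier of 9.9 kcal/mol for the way back of molecule B. One saddle point was computed for each molecule, and more may exist. I set the two barriers side by side. Molecule B has the higher barrier, 5.2 kcal/mol above that of molecule A. I end with a note on that comparison. These are different molecules, so a gap in barrier need not come from the axis alone.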